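`C[C@H:3]1[CH:5]=[C:4](C(F)(F)F)[CH2:6][S:7]1(=O)=O`

We begin with what stays the same. In both reactions the ring carries S7 with its two oxygens, a methyl group on C3 and a double bond between C5 and C4, and in both the ring gives up sulfur dioxide and leaves a diene. Take the trifluoromethyl reactant, `C[C@H:3]1[CH:5]=[C:4](C(F)(F)F)[CH2:6][S:7]1(=O)=O`, and its whole step, `C[C@H:3]1[CH:5]=[C:4](C(F)(F)F)[CH2:6][S:7]1(=O)=O>>C/[CH:3]=[CH:5]\[C:4](C(F)(F)F)=[CH2:6].O=[S:7]=O`. Two bonds break, C3-S7 and C6-S7. C3-C5 rises to a double bond, C4-C6 rises to a double bond, and C5-C4 drops to a single bond. The fluoro reactant, `C[C@H:3]1[CH:5]=[C:4](F)[CH2:6][S:7]1(=O)=O`, differs in one group, the group on C4. C4 is bonded to C6, one of the two carbons whose bond to S7 breaks, and the group sits next to that carbon.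

We have three questions on the board. How high is the barrier in each member? How far has each breaking bond come at the transition state? What charge sits on C6 there?

Energies come in here. Unless something else is named, an energy here is an electronic energy at ωB97M-V/def2-TZVP on geometries from B3LYP-D3(BJ)/def2-SVP in the gas phase, and a barrier is counted from the reactant at its lowest located minimum. In the calculation, going from the fluoro member to the trifluoromethyl member raises the barrier in electronic energy above the reactant at its lowest located minimum at ωB97M-V/def2-TZVP//B3LYP-D3(BJ)/def2-SVP in the gas phase by 2.5 kcal/mol, from 36.2 kcal/mol to 38.7 kcal/mol. Beside that pair stands a second one: the barrier in electronic energy above the reactant at its lowest located minimum at B3LYP-D3(BJ)/def2-SVP in the gas phase for the trifluoromethyl member, 24.0 kcal/mol, is higher than that for the fluoro member, 21.6 kcal/mol. Where does each step end? The reaction energy in electronic energy between the separate, relaxed molecules of the two sides at ωB97M-V/def2-TZVP//B3LYP-D3(BJ)/def2-SVP in the gas phase for the trifluoromethyl member, 18.6 kcal/mol, is higher than that for the fluoro member, 15.7 kcal/mol.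

Now we stand at each transition state in turn. Before we read bonds and charges, a word on terms: by bond order is meant the Wiberg bond order in the IAO basis, by charge the IAO charge, at B3LYP-D3(BJ)/def2-SVP. The transition state is central in both members. We take C6-S7 to start, the bond on the carbon beside the changed group. How far has it come? The share of its change in bond order that C6-S7 has made at the transition state of the fluoro member, 49%, is smaller than that at the transition state of the trifluoromethyl member, 55%. And C3-S7, with the charges on the atoms at its ends? The two members are about the same in the share of its change in bond order that C3-S7 has made, the charge on C3 and the charge on S7, all at the transition state. Then back to C6: what charge does it carry at the transition state? The charge on C6 at the transition state of the fluoro member, -0.39 e, is more negative than that at the transition state of the trifluoromethyl member, -0.32 e. Does the charge on C6 go along with the barrier in this pair? In this pair the lower barrier in electronic energy above the reactant at its lowest located minimum at ωB97M-V/def2-TZVP//B3LYP-D3(BJ)/def2-SVP in the gas phase goes with the more negative charge on C6 at the transition state.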